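`c1c(C[C@H]2CO2)[cH:7][c:2]([c:5](O)c1)-[c:6]1[cH:4]c(cc[c:8]1[OH:3])C[C@@H]1OC1`
`Oc1c([cH:10][c:20]([c:11]([c:17]1[O:16]C)-[c:9]1[cH:18]ccc[c:14]1[OH:13])[OH:12])-c1ccccc1`

Two benzene rings joined by one single bond, C6-C2, with a three-membered epoxide ring hanging off each benzene through a methylene link: that is `c1c(C[C@H]2CO2)[cH:7][c:2]([c:5](O)c1)-[c:6]1[cH:4]c(cc[c:8]1[OH:3])C[C@@H]1OC1`, molecule A. The second drawing has a benzene ring carrying a phenyl substituent, connected through the single bond C11-C9 to a phenol ring: `Oc1c([cH:10][c:20]([c:11]([c:17]1[O:16]C)-[c:9]1[cH:18]ccc[c:14]1[OH:13])[OH:12])-c1ccccc1`, molecule B. Each shows a biaryl-type turn through the plane. My job in these notes is to read each axis off the drawing before touching any energy: note what flanks the bond on each side, pair the flanking atoms, then see who meets whom. The origin of the energies and structures is OrbMol v2, which is a neural network potential. Start with molecule A, whose halves carry the same substituents in the same positions. Next to the axis of molecule A, C5 bears a hydroxy group, C7 bears a hydrogen, C8 bears a hydroxy group and C4 bears a hydrogen. Each epoxide arm sits para to its ring's hydroxy group, away from the axis. In the flat form of molecule A C8 lines up with C7, and C4 with C5. Where C8 of molecule A passes C7, O3···H7 closes to 1.95 Å at the top of the barrier. At the top of the barrier the twist of one ring against the other of molecule A comes to 0°; it is about 55° in the starting form and about 55° in the final form. Gas-phase electronic energy is meant, measured from the first minimum. The calculation yields an 8.0 kcal/mol barrier for molecule A. A single starting conformer stands behind each barrier. End minus start of molecule A is 0.4 kcal/mol, too little to call one the lower. Now molecule B, where the count of oxygens around the axis differs. Of the four atoms beside the axis of molecule B, C17 bears a methoxy group, C20 bears a hydroxy group, C14 bears a hydroxy group and C18 bears a hydrogen. That is the real contrast at the moving part: both molecules have a single bond between aromatic carbons and a hydroxy group flanking it on each ring, yet the C11 ring of B has oxygen on both flanks, while each ring of A has oxygen on one flank and hydrogen on the other. In the flat form of molecule B C17 lines up with C18, and C20 with C14. At the top of the barrier, where C17 of molecule B meets C18, O16···H18 is down to 1.90 Å. Where C20 of molecule B passes C14, the nearest approach is H12···O13 at 1.57 Å. The group joined through C20-O12 of molecule B turns as well. At the top of the barrier the twist of one ring against the other of molecule B comes to 2°; it is about 55° in the starting form and about 60° in the final form. Its path runs over a 19.1 kcal/mol barrier for molecule B, with a barrier of 15.0 kcal/mol for the way back of molecule B as well. Counted from the start, the final form of molecule B is 4.1 kcal/mol higher. The potential imitates ωB97M-V in def2-TZVPD. Now the two side by side. Molecule A passes over a barrier 11.1 kcal/mol lower than that of molecule B. Away from the axis, molecule B carries a phenyl ring and a further hydroxy group on the C11 ring, and molecule A carries its epoxide arms. These are different molecules, so a gap in barrier need not come from the axis alone. Each pairing above is the one this calculation went through. One way over the top was computed for each molecule, and more may exist.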